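The cyanomethyl member: `C[SiH2:7][CH2:3]/[CH:8]=[CH:4]/CC#N>>C[SiH2:7][C@@H:4](CC#N)[CH:8]=[CH2:3]`. The 4-fluorophenyl member: `C[SiH2:7][CH2:3]/[CH:8]=[CH:4]/c1ccc(F)cc1>>C[SiH2:7][C@H:4](c1ccc(F)cc1)[CH:8]=[CH2:3]`. One class holds both reactions shown: taken from left to right as drawn, either one is a 1,3-silyl shift of an allylsilane.

The single change between the two structures is the group on C4: a cyanomethyl group in the cyanomethyl member, a 4-fluorophenyl group in the 4-fluorophenyl member. On the left-hand side of each reaction stands the allylsilane: silicon Si7, with its methyl group and two hydrogens, is bonded to the methylene carbon C3, C3 is joined to C8, and C8 is double-bonded to C4. On the right-hand side Si7 stands on C4, and C8 and C3 form a vinyl group on C4, with C3 as its methylene end. In both members Si7-C4 forms and Si7-C3 breaks. C3-C8 rises to a double bond and C8-C4 drops to a single bond. On the right-hand side C4 carries Si7, C8, the changed group and one hydrogen, and it is drawn as a stereocentre. The changed group is bonded to C4 on both sides, directly on an atom whose bonds change. In the cyanomethyl member a methylene carbon makes that link and holds the cyano group. In the 4-fluorophenyl member a ring carbon makes the link, and the fluorine sits on the ring carbon opposite it.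

Structures are not part of the comparison: reactants and products are the gas-phase ones in both media; the reaction energies compared are electronic ones, from the single level B3LYP-D3(BJ)/def2-SVP; a difference of 1.0 kcal/mol or less is too close to call; above that, the lower reaction energy is the more negative or less positive one; both reaction energies are defined alike: the difference between the reactant and the product, each at its lowest located minimum, with the left-hand side subtracted. The cyanomethyl member's reaction energy in the gas phase amounts to 2.6 kcal/mol, the 4-fluorophenyl member's to 6.2 kcal/mol, so that the cyanomethyl member lies 3.6 kcal/mol lower. In a conductor-like polarizable continuum model of acetonitrile, 3.1 kcal/mol is computed as the reaction energy of the cyanomethyl member, 6.1 kcal/mol as that of the 4-fluorophenyl member, so that the cyanomethyl member lies 3.0 kcal/mol lower. On paper, the 4-fluorophenyl member's reaction forwards and the cyanomethyl member's backwards add up to an exchange, whose energy is the 4-fluorophenyl member's reaction energy less the cyanomethyl member's. Between the gas phase and the conductor-like model of acetonitrile the shifts in reaction energy are +0.5 kcal/mol for the cyanomethyl member, -0.1 kcal/mol for the 4-fluorophenyl member; the difference between the two changes by 0.6 kcal/mol, from +3.6 kcal/mol to +3.0 kcal/mol. For 253 counted pairs from 195 reactions of the class, signs aside, the median is 0.1 kcal/mol for a reaction energy's shift and 0.2 kcal/mol for a difference's change, and 0.5 kcal/mol bounds the change in eight pairs out of ten; a lower member can be named in the gas phase in 141 pairs: in the conductor-like model of acetonitrile the same member is lower in 130, the other in none, and the call is too close in 11; this pair is one of the pairs counted for the class. On a further pair from this class, the difference in the conductor-like model of acetonitrile can be put equal to the one in the gas phase, a rule that is off by 0.5 kcal/mol or less eight times out of ten; the ranking is kept in 130 of 141 ranked pairs; single reaction energies are shifted no more than differences in this class: 0.1 kcal/mol against 0.2 kcal/mol in the median; the counts compare one setting with the other and give no verdict on the continuum model. For this pair the rule is off by 0.6 kcal/mol, a miss outside the 0.5 kcal/mol that covers eight pairs in ten; the cyanomethyl member stays the lower member, in the gas phase and in the conductor-like model of acetonitrile.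

How often such an estimate holds was counted on some computed cases of the class; for further cases it may hold less often.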